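`[CH2:7]=[S+:3][O-:6].CC(C)C(=O)[CH:5]=[CH2:2]`

Notes to self: start with the five-atom ring where the bonds change, C7, S3, O6, C5 and C2, in `[CH2:7]=[S+:3][O-:6].CC(C)C(=O)[CH:5]=[CH2:2]>>CC(C)C(=O)[C@H:5]1[O:6][S:3][CH2:7][CH2:2]1`. The step drawn here, read from left to right, is a 1,3-dipolar cycloaddition of a sulfine (a thiocarbonyl oxide) to an alkene. The left side has two molecules. In the sulfine, C7 is a methylene end double-bonded to S3; S3 carries the formal plus charge and O6 the formal minus. The alkene partner is a vinyl ketone: C2 is its methylene end, double-bonded to C5, and C5 bears the carbonyl group, which ends in an isopropyl group. The right side has one molecule, a saturated five-membered ring holding one sulfur and one oxygen, uncharged as drawn. Two bonds are new on the product side: C7-C2 joins the two methylene ends, and O6-C5 joins the sulfine's oxygen to the carbon bearing the carbonyl group. No bond is drawn as breaking. C7-S3 drops to a single bond, and C2-C5 drops to a single bond. C7 and C2 carry only hydrogens as substituents, and the ring's one substituent is the acyl group on C5, which is drawn as a stereocentre with a defined configuration in the product. The transition state is exo and s-cis: the carbonyl group on C5 has its oxygen on the same side of its bond to C5 as the double bond C2-C5. Energies, geometries and harmonic frequencies alike come from B3LYP-D3(BJ)/def2-SVP, gas phase; the class is one in which two molecules become one; the two reaction energies told here are taken between the separate, relaxed molecules of the two sides, as the product side's energy less the reactant side's; each species counts as an ideal gas at 1 atm, 298.15 K. In electronic energy the reaction energy is -47.1 kcal/mol, in free energy -29.0 kcal/mol: this step's correction comes to +18.1 kcal/mol. The entropy term alone comes to +14.2 kcal/mol: the product is one molecule where two moved and turned freely, and that motion is now vibration; beside the entropy term stands +3.9 kcal/mol of zero-point energy and thermal enthalpy. Whatever the class, over 22,021 computed steps in which two molecules become one, the largest with 28 non-hydrogen atoms, the corrections have their median at +18.1 kcal/mol; +16.1 kcal/mol to +19.7 kcal/mol holds four in five; where no class is known, add 18.1 kcal/mol to the electronic reaction energy and keep a margin of 2.0 kcal/mol. That count is mostly of cycloadditions, though, and a whole class of any kind can lie outside its margin, often at about 15 kcal/mol. +18.6 kcal/mol is the median correction of 512 counted steps of this one class; four in five of them lie from +17.7 kcal/mol to +19.7 kcal/mol; this step's own correction lies inside that range. The finer rule puts the reaction energy in free energy of a further step of the class at its electronic reaction energy plus 18.6 kcal/mol, margin 1.1 kcal/mol, that range's farthest reach from its median; both margins are on the correction between the two kinds of energy, neither on the level's own error. For this step the coarser estimate, -29.0 kcal/mol, meets the computed value to the tenth. The class's rule on this step: -47.1 kcal/mol plus 18.6 kcal/mol gives -28.5 kcal/mol, 0.5 kcal/mol from the computed -29.0 kcal/mol, inside the class's margin of 1.1 kcal/mol; of the two the rule by the count of molecules lands nearer. A basis as small as def2-SVP describes oxidised sulfur poorly. On the same geometries the more reliable ωB97M-V/def2-TZVP gives this step an electronic reaction energy of -37.4 kcal/mol.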